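No number of the calculation reached the forecaster: neither an energy nor a distance. It saw the structures, the bonds that change, the level, the medium and the question. The reaction as drawn is `c1ccc[c:8](=[O:10])[nH:7]1.CC(C)(C)O[C@@:2](Oc1ccccc1)([N@@H+:3]1CCC[C@@H]1c1cc(Cc2ccccc2)no1)[O-:5]>>c1ccc(cc1)Cc1noc(c1)[C@@H]1[N:3](CCC1)[C@:2]([OH:5])(Oc1ccccc1)OC(C)(C)C.c1cc[c:8]([OH:10])[n:7]c1`. The change drawn is a proton relay via 2-pyridone that turns a zwitterionic tetrahedral adduct into the neutral one.

The substrate `CC(C)(C)O[C@@:2]([O-:5])(Oc1ccccc1)[N@@H+:3]1CCC[C@@H]1c1cc(Cc2ccccc2)no1` has C2 bonded to O5, which bears a formal negative charge, and to N3, which bears a formal positive charge and carries H3. C2 also holds a tert-butoxy oxygen and a phenoxy oxygen. The pyridone `c1c[c:8]([nH:7]cc1)=[O:10]` has H7 on N7 and O10 doubly bonded to C8. As drawn, N3-H3 and N7-H7 break, while O5-H7 and H3-O10 form. In `C1C[C@@H]([N:3]([C@@:2]([OH:5])(OC(C)(C)C)Oc2ccccc2)C1)c1onc(Cc2ccccc2)c1` O5 carries the former H7, and in `c1ccc[c:8]([OH:10])[n:7]1` O10 carries the former H3.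

The forecaster reasoned that the pyridone would bridge the two charged centres. It pictured H7 moving to O5 while O10 would take H3 from N3. The forecaster reasoned that the separated charges around C2 would be high in energy in the gas phase. It concluded that the step would be strongly driven to neutralise them. The forecaster judged that the oxyanion O5 would be a powerful base. It also thought that the ring hydrogen of the pyridone would be fairly acidic. The forecaster expected an early and low barrier. Some cost should remain because the pyridone would have to give up its amide-like arrangement. The tert-butoxy and phenoxy groups were thought by the forecaster to limit the approach of the partners, which is why it allowed for a small further cost.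

The two transfers were expected to differ. The forecaster reasoned that the oxyanion would be the strongest driving force. It expected H7 to be largely on O5 in the transition structure. The forecaster pictured H3 as mostly on N3 at that point. It expected H3 to be moving toward O10 as the pyridone developed anionic character and O10 grew more basic.

OrbMol v2 (a neural network potential) provided the energies and coordinates. Energies are gas-phase electronic energy, measured from the path's first minimum; at the reactant end the molecules form one complex.

The height of the step is the first question. The calculation assigns the step a 5.4 kcal/mol barrier. The blind forecast of 3.5 kcal/mol for the barrier came out 1.9 kcal/mol too low. The start is one located arrangement of the partners, in one conformer, which need not be the lowest.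

The geometry comes next, beginning with the bonds that break. The computed structure has N3-H3 measuring 1.05 Å at the reactant end and an N7-H7 distance of 1.05 Å at the reactant end of the path. N3-H3 in the transition state, 1.12 Å, is shorter than N7-H7, 1.36 Å. GFN2-xTB gave the bond orders, of Wiberg's kind. The saddle point gives N3-H3 with a bond order of 0.65 at the saddle and N7-H7 with a bond order of 0.35. The carbon bonds of the two oxygens that receive a hydrogen appear as C2-O5 with a bond order of 1.12 and O10-C8 with a bond order of 1.37. For the new bonds, the same structure carries O5-H7 with a bond order of 0.52 and H3-O10 with a bond order of 0.23.

The distances of the new bonds remain. As a reference, the calculation places an O5-H7 distance of 0.99 Å at the product end of the path and an H3-O10 distance of 1.00 Å at the path's product end. The saddle point itself has an O5-H7 separation of 1.15 Å at the saddle. The forecast of 1.12 Å for O5-H7 came out 0.03 Å too short. Between H3 and O10 the optimised structure has H3-O10 of length 1.43 Å in the transition structure. The guess of 1.38 Å for H3-O10 proved 0.05 Å too short. The potential approximates ωB97M-V with def2-TZVPD. The energy of the saddle point was lowered by three tenths of a kcal/mol, a correction fitted to DFT on similar steps. The electronic energies include no zero-point energy, while a hydrogen moves in this step.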